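`CO[C:3]1=[CH:4][C:9](=O)[C@H:5]1OC(C)=O`

A student asks: when this four-membered ring opens, which way does the acetoxy group on C5 turn, and how high is the barrier each way?

Start with what the drawing `CO[C:3]1=[CH:4][C:9](=O)[C@H:5]1OC(C)=O` offers. The ring holds four carbons: C3, C4, C9 and C5. C3 carries the methoxy group and is double-bonded to C4, which carries one hydrogen. C9 is the carbonyl carbon. C5 carries the acetoxy group and one hydrogen, and it is joined to both C3 and C9, closing the ring.

Now compare that with what comes out of the reaction. The ring bond C9-C5 breaks. C9-C4 rises to a double bond, giving the ketene end. C3-C5 rises to a double bond, the new alkene. C4-C3 drops to a single bond. These four changes are common to both paths, so the fork does not lie in which bonds change. It lies in the shape of the new alkene: one path ends in the Z-alkene `CO/C(C=C=O)=C\OC(C)=O`, the other in the E-alkene `CO/C(C=C=O)=C/OC(C)=O`. Written out in full, the two reactions are `CO[C:3]1=[CH:4][C:9](=O)[C@H:5]1OC(C)=O>>CO/[C:3]([CH:4]=[C:9]=O)=[CH:5]\OC(C)=O` and `CO[C:3]1=[CH:4][C:9](=O)[C@@H:5]1OC(C)=O>>CO/[C:3]([CH:4]=[C:9]=O)=[CH:5]/OC(C)=O`. The two drawings of the reactant are mirror images, but either enantiomer can take either path. In the Z-alkene the acetoxy group on C5 stands on the same side of the new double bond as the methoxy group. In the E-alkene it stands on the side of C4.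

The forecaster reasoned that the acetoxy group would rotate outward, away from the ring, on the way to the Z-alkene. It reasoned that the group would rotate inward, toward C9, on the way to the E-alkene. The forecaster argued that an oxygen lone pair turned inward would press into the breaking bond and raise the barrier. The forecaster thought that the ester carbonyl would draw density from that oxygen and moderate this effect without reversing it. The forecaster also reasoned that the inward group would be pushed against C9 and its oxygen, while the hydrogen on C5 should suit the inward position far better. The forecaster expected that the Z-alkene path would have the lower barrier, and it guessed a size for the gap.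

Energies are given in electronic energy at ωB97M-V/def2-TZVP//B3LYP-D3(BJ)/def2-SVP in the gas phase, unless something else is named, and a barrier is counted from the reactant at its lowest located minimum. Now the two barriers: the blind forecast that the Z-alkene path would have the lower barrier holds: the barrier in electronic energy above the reactant at its lowest located minimum at ωB97M-V/def2-TZVP//B3LYP-D3(BJ)/def2-SVP in the gas phase on the E-alkene path, 34.6 kcal/mol, is higher than that on the Z-alkene path, 25.9 kcal/mol. The blind forecast of 5.0 kcal/mol for the gap by which the Z-alkene path would lie below the other, both barriers taken in electronic energy above the reactant at its lowest located minimum at ωB97M-V/def2-TZVP//B3LYP-D3(BJ)/def2-SVP in the gas phase, came out 3.7 kcal/mol too small.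

Set side by side, the barrier in electronic energy above the reactant at its lowest located minimum at ωB97M-V/def2-TZVP//B3LYP-D3(BJ)/def2-SVP in the gas phase of the Z-alkene path lies 8.7 kcal/mol below that of the E-alkene path. The Z-alkene path is favoured over the E-alkene path, of the paths computed. The geometry optimisation supplies a second pair of barriers: the barrier in electronic energy above the reactant at its lowest located minimum at B3LYP-D3(BJ)/def2-SVP in the gas phase on the E-alkene path, 31.1 kcal/mol, is higher than that on the Z-alkene path, 21.9 kcal/mol. For the products of the two paths, the reaction energy in electronic energy between the separate, relaxed molecules of the two sides at ωB97M-V/def2-TZVP//B3LYP-D3(BJ)/def2-SVP in the gas phase on the Z-alkene path, 7.2 kcal/mol, is higher than that on the E-alkene path, 3.2 kcal/mol.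

Next come the transition states themselves. The bond orders are of Wiberg's kind, in the IAO basis and the charges are IAO charges, at B3LYP-D3(BJ)/def2-SVP. In the calculation, the transition state is late in both paths. The two paths are about the same in the share of its change in bond order that C9-C5 has made and the charge on C9, all at the transition state. Look next at the carbon that carries the acetoxy group, where the charge on C5 at the Z-alkene transition state, -0.08 e, is more positive than that at the E-alkene transition state, -0.12 e.

Does the charge on C5 at the transition state go along with the barrier?

In this pair the lower barrier in electronic energy above the reactant at its lowest located minimum at ωB97M-V/def2-TZVP//B3LYP-D3(BJ)/def2-SVP in the gas phase goes with the less negative charge on C5 at the transition state.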